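The step `C1CC1[N+:9](=[CH2:1])[O-:7].N#CC[C:5]#[CH:4]>>N#CC[C:5]1=[CH:4][O:7][N:9](C2CC2)[CH2:1]1` joins two molecules, and the groups on its reacting atoms can be read directly from the drawing. In the first molecule, N9 carries a cyclopropyl group and the formal positive charge, O7 carries the formal negative charge, and C1 is a methylene end. In the second, C4 is the terminal alkyne carbon with its one hydrogen, while C5 bears a methylene group that in turn carries a cyano group. The step drawn here, read from left to right, is a 1,3-dipolar cycloaddition of a nitrone to an alkyne.

The drawing joins C1 to C5, the substituted alkyne carbon, and O7 to the terminal C4. Two bonds form, C1-C5 and O7-C4. C1-N9 drops to a single bond, and C5-C4, a triple bond in the alkyne, is a double bond in the product. The cyclopropyl group and the cyano group take part in none of these bonds. At the saddle point the reacting atoms form a ring of five atoms.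

The saddle point and the minima on both sides were optimised at B3LYP-D3(BJ)/def2-SVP, and every other level discussed here is a single point on those geometries. The discussion is confined to this one saddle point. How high is its barrier at each level, and how far does the number differ from one level to another?

Here the level is B3LYP-D3(BJ)/def2-SVP in the gas phase, energies are told in electronic energy and a barrier is measured from the separated molecules, save where something else is named. The geometry's own level assigns the step a barrier of 7.5 kcal/mol at B3LYP-D3(BJ)/def2-SVP in the gas phase, in electronic energy, above the separated molecules. The first of the single points yields a barrier of 9.4 kcal/mol at PBE0-D3(BJ)/def2-TZVP//B3LYP-D3(BJ)/def2-SVP in the gas phase, in electronic energy, above the separated molecules. The remaining two levels share a functional and differ in basis set. One of them assigns the step a barrier of 12.7 kcal/mol at ωB97X-D/6-311+G(d,p)//B3LYP-D3(BJ)/def2-SVP in the gas phase, in electronic energy, above the separated molecules. The other yields a barrier of 13.9 kcal/mol at ωB97X-D/def2-TZVP//B3LYP-D3(BJ)/def2-SVP in the gas phase, in electronic energy, above the separated molecules.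

What of the two ends of the path? The geometry's own level yields a reaction energy of -52.5 kcal/mol at B3LYP-D3(BJ)/def2-SVP in the gas phase, in electronic energy, between the separate, relaxed molecules of the two sides. The first single point gives a reaction energy of -55.4 kcal/mol at PBE0-D3(BJ)/def2-TZVP//B3LYP-D3(BJ)/def2-SVP in the gas phase, in electronic energy, between the separate, relaxed molecules of the two sides. The remaining pair gives a reaction energy of -52.1 kcal/mol at ωB97X-D/6-311+G(d,p)//B3LYP-D3(BJ)/def2-SVP in the gas phase, in electronic energy, between the separate, relaxed molecules of the two sides and a reaction energy of -51.9 kcal/mol at ωB97X-D/def2-TZVP//B3LYP-D3(BJ)/def2-SVP in the gas phase, in electronic energy, between the separate, relaxed molecules of the two sides.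

How large is the shift of each level against the geometry's own? The sequence stays as before. Going from B3LYP-D3(BJ)/def2-SVP to PBE0-D3(BJ)/def2-TZVP//B3LYP-D3(BJ)/def2-SVP, in electronic energy in the gas phase, raises the barrier, counted from the separated molecules, by 1.9 kcal/mol. For the next level, going from B3LYP-D3(BJ)/def2-SVP to ωB97X-D/6-311+G(d,p)//B3LYP-D3(BJ)/def2-SVP, in electronic energy in the gas phase, raises the barrier, counted from the separated molecules, by 5.2 kcal/mol. In the final case, going from B3LYP-D3(BJ)/def2-SVP to ωB97X-D/def2-TZVP//B3LYP-D3(BJ)/def2-SVP, in electronic energy in the gas phase, raises the barrier, counted from the separated molecules, by 6.4 kcal/mol.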